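What has to happen in `CC[C:4]#[N+:3][N-:1]C.CN(C)[C:9]#[N:5]>>CC[c:4]1[n:3][n:1](C)[c:9](N(C)C)[n:5]1`, and what barrier should I allow for on a next step of this kind?

Two bonds have to be made, C4-N5 and N1-C9. Nothing has to be broken outright. As drawn, from left to right, this step is a 1,3-dipolar cycloaddition of a nitrile imine to a cyano group.

Take the molecules one at a time. The nitrile imine, `CC[C:4]#[N+:3][N-:1]C`, is a chain of three reacting atoms: C4, N3 and N1. C4 carries the ethyl group and a triple bond to N3. N3 bears the positive formal charge, and N1 bears the negative formal charge and a methyl group. The partner, `CN(C)[C:9]#[N:5]`, has a triple bond between C9 and N5, and C9 carries the dimethylamino group through its nitrogen.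

The two ends of the chain each take one end of the cyano group: C4 bonds to N5, and N1 bonds to C9. The product, `CC[c:4]1[n:3][n:1](C)[c:9](N(C)C)[n:5]1`, has a new five-membered ring of C4, N3, N1, C9 and N5, in which C4-N3 and N5-C9 are ring bonds and no longer triple. Within it, C4, N1 and C9 each carry the group they brought, while N3 and N5 carry none.

Geometries from B3LYP-D3(BJ)/def2-SVP; on them electronic energies in the gas phase, barriers from the separated molecules. 2.2 kcal/mol at B3LYP-D3(BJ)/def2-SVP, 4.8 kcal/mol at ωB97M-V/def2-TZVP: this step's barrier moves by +2.6 kcal/mol between the two. In its class the 48 steps computed alike have a median move of +3.8 kcal/mol; the middle eight tenths reach from +2.6 kcal/mol to +4.9 kcal/mol: this step lies at the lower edge of that span. Take what B3LYP-D3(BJ)/def2-SVP gives for the barrier of a next step computed alike, add the class's median, and the result estimates the ωB97M-V/def2-TZVP barrier within an allowance of 1.2 kcal/mol: the sum lay that near in eight of ten or more of the steps counted. With nothing added this step's barriers at B3LYP-D3(BJ)/def2-SVP and at ωB97M-V/def2-TZVP lie 2.6 kcal/mol apart; the sum with the median, 6.0 kcal/mol, is 1.2 kcal/mol off, within the allowance. This step is one of the 48 steps counted.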